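`C[C:9]([CH3:2])=[C:7](C)[CH-:1][N+:4]#[C:10]C#N>>C[C:9](=[CH2:2])/[C:7](C)=[CH:1]\[N:4]=[CH:10]\C#N`

`C[C:9]([CH3:2])=[C:7](C)[CH-:1][N+:4]#[C:10]c1ccco1>>C[C:9](=[CH2:2])/[C:7](C)=[CH:1]\[N:4]=[CH:10]\c1ccco1`

As drawn, from left to right, either reaction is a [1,6] shift of hydrogen from a methyl group, cis to the dipole on the far carbon of the vinyl group, to the nitrile carbon of a C-vinyl nitrile ylide, giving a 2-azatriene.

Both reactions, the cyano member and the 2-furyl member, share one reacting chain that runs through C2, C9, C7, C1, N4 and C10. Each reactant is a nitrile ylide, neutral overall, with a vinyl group on C1. C1 carries one hydrogen and a formal negative charge, while N4 carries a formal positive charge and is triple-bonded to C10. C1 is also bonded to C7, which bears a methyl group and is double-bonded to C9. C9 carries two methyl groups, and the carbon of one of them is C2, which holds H2. In both reactions one bond forms, H2-C10, and one breaks, H2-C2. As drawn, C2-C9 and C7-C1 each rise to a double bond, and C9-C7 drops to a single bond. The one group that is changed stands on C10: a cyano group in the cyano member, a 2-furyl group in the 2-furyl member. C10 is the atom that gains the bond to the former H2, and the changed group is bonded directly to it. Each product carries no formal charges and has a methylene end at C2 and a carbon-nitrogen double bond at C10, which holds the former H2 beside the changed group.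

Which barrier is the lower is said only for gaps over 1.0 kcal/mol; no structure is optimised anew in the solvent model: the geometries are the gas-phase ones; a barrier means, for both members, the height above the reactant at its lowest located minimum; the numbers compared are electronic energies at B3LYP-D3(BJ)/def2-SVP.

In the gas phase the barrier is 13.9 kcal/mol for the cyano member and 12.5 kcal/mol for the 2-furyl member; the 2-furyl member's is the lower by 1.4 kcal/mol.

In a conductor-like polarizable continuum model of acetonitrile, the cyano member has a barrier of 15.4 kcal/mol and the 2-furyl member one of 13.5 kcal/mol; the gap is 1.9 kcal/mol, and the lower barrier is the 2-furyl member's.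

With the change of medium the cyano member's barrier moves by +1.5 kcal/mol and the 2-furyl member's by +1.0 kcal/mol; with its sign, as the 2-furyl member's barrier less the cyano member's, the gap reads -1.4 kcal/mol and then -1.9 kcal/mol: a move of 0.5 kcal/mol.

Taking the counted pairs of the class together, 123 pairs of 113 reactions, by size, the median move is 1.1 kcal/mol for a barrier and 0.2 kcal/mol for a gap, and eight gaps of ten move by 0.6 kcal/mol or less; the order that is called in the gas phase, in 40 pairs, stands in the conductor-like model of acetonitrile in 33, is turned round in none and is too close to call in 7; this pair is among those counted.

With a further pair of the class in view, the gap in the gas phase carries over to the conductor-like model of acetonitrile as it is, within 0.6 kcal/mol in eight cases of ten; the barriers themselves move at least twice as far: 1.1 kcal/mol in the median against 0.2 kcal/mol; none of these numbers says how accurate the continuum model is.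

Worked on this pair: a move of 0.5 kcal/mol, within the allowance of 0.6 kcal/mol; the 2-furyl member has the lower barrier in the gas phase and in the conductor-like model of acetonitrile alike: the order holds.

How often such an estimate holds was counted on some computed cases of the class; for further cases it may hold less often.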